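I begin with what is drawn: `[CH:8](=[CH2:5])[C@@H](CCC(=O)N1CCC[C@@H](C1)C(=O)OC)N.Fc1ccc(cc1)[C:7]#[N+:9][O-:6]>>O(C([C@H]1CCCN(C(CC[C@H]([C@H:8]2[O:6][N:9]=[C:7]([CH2:5]2)c2ccc(F)cc2)N)=O)C1)=O)C`

This is a cycloaddition of a nitrile oxide to a terminal alkene.

I read the left side. The substrate has an alkene that joins C8 to the terminal methylene C5. C8 carries the carbon with the amine. The chain then runs to an amide. The amide nitrogen sits in a six-membered ring that also bears a methyl ester group. The partner is the fluorophenyl nitrile oxide. Its C7 carries the aryl ring, N9 bears the formal positive charge, and O6 bears the formal negative charge.

Now the right side. C5-C7 is a new bond, and C8-O6 is a new bond. C5-C8 becomes single. The product holds one more ring, with five members. C7 and N9 are drawn with a triple bond in the reactant and a double bond in the product.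

Next I take up the forecast. The forecaster saw the drawings, the changing bonds, the method and what was asked, but no number. The forecaster expected C5-C7 to be the shorter contact at the saddle point. It reasoned that the terminal carbon C5 should give the strongest overlap. The forecaster judged that the branched chain on C8 should keep the oxygen farther off. It also expected the oxygen end of the dipole to bond later.

For the energy, the forecaster argued that bending the nitrile oxide at C7 and N9 should be the main cost. It expected the amine, amide and ester to bind the polar nitrile oxide through dipole contacts. It also expected part of that binding to be lost at the transition state. The forecaster reasoned that this loss should add to the barrier.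

I turn to the calculation, energy first. Gas-phase electronic energy is meant, measured from the partners' complex. A neural network potential named OrbMol v2 supplied both geometries and energies. The potential mimics ωB97M-V/def2-TZVPD. A small network trained on similar steps at the potential's target DFT level corrected geometries and energies alike.

This step has a 22.1 kcal/mol barrier. The blind forecast of 16.0 kcal/mol for the barrier lies 6.1 kcal/mol under the calculated value. Next comes a reaction energy of -45.0 kcal/mol between the path's two minima. A single arrangement and conformer of the partners was followed, and a lower one is not ruled out.

Now the bonds. Charges and Wiberg bond orders were taken from GFN2-xTB. I look at the old bonds of the two reactants. The saddle point has a C5-C8 bond order of 1.69 at the transition state, a C7-N9 bond order of 2.05 and an N9-O6 bond order of 1.39. Then I look at the new bonds. This same structure has a C5-C7 bond order of 0.26 and a C8-O6 bond order of 0.18.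

I want lengths now, and I fix the product side for reference. There I find C5-C7 measuring 1.50 Å at the path's product end and C8-O6 at 1.45 Å at the end of the path.

Back to the saddle point and the carbon-carbon contact. The structure has C5-C7 at 2.18 Å in the transition state. The forecast of 2.25 Å for C5-C7 is 0.07 Å longer than the calculated value.

One contact remains, the carbon-oxygen one. The structure has a C8-O6 length of 2.30 Å at the saddle. The forecast of 2.40 Å for C8-O6 is 0.10 Å longer than the calculated value.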